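Here is the step in front of me: `C1C[N+:2]([O-:8])=[CH:5]C1.C[C:1](C)=[CH:6]C(F)F>>C[C:1]1(C)[O:8][N:2]2CCC[C@H:5]2[C@H:6]1C(F)F`. Two bonds have to be made: C5-C6 and O8-C1. Two drawn double bonds have to give way: C5-N2 drops to a single bond, and C6-C1 drops to a single bond.

I read the partners in turn. `[O-:8][N+:2]1=[CH:5]CCC1` is a five-membered ring. N2 sits in that ring and carries the positive charge; O8 is bonded to N2 and carries the negative charge. N2 is double-bonded to C5, and the other three ring atoms are methylene carbons. `C[C:1](C)=[CH:6]C(F)F` is open-chain. C1 bears two methyl groups. C6 bears one hydrogen and the difluoromethyl group.

As drawn, from left to right, this step is a 1,3-dipolar cycloaddition of a nitrone to an alkene.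

The labels fix the pairing: C5 meets C6, and O8 meets C1. I write down the product: `C[C:1]1(C)[O:8][N:2]2CCC[C@H:5]2[C@H:6]1C(F)F`. Its second ring has five members: O8, N2, C5, C6 and C1. The old ring stays, and the two rings share N2 and C5. C1 keeps its two methyl groups, and C6 keeps the difluoromethyl group. The formal charges on N2 and O8 are gone. The transition state is endo, with the difluoromethyl group as reference.

Now I walk the path, and I fix my terms. What follows is electronic energy at B3LYP-D3(BJ)/def2-SVP in the gas phase, with each barrier counted from the complex of the two partners, wherever nothing else is named. The bond orders are of Wiberg's kind, in the IAO basis.

I look at the distances C5-C6 and O8-C1. 1% of the way along the stretch of the path in which the bonds change, the electronic energy at B3LYP-D3(BJ)/def2-SVP in the gas phase lies 7.0 kcal/mol above the complex of the two partners; C5-C6 measures 2.78 Å (bond order 0.04), O8-C1 measures 2.56 Å (0.05).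

Where does the transition state lie? The transition state lies at 55% of the stretch of the path in which the bonds change. How high is the climb to it? The calculation gives a barrier that comes to 18.3 kcal/mol in electronic energy above the complex of the two partners at B3LYP-D3(BJ)/def2-SVP in the gas phase. Beside it stands a barrier that comes to 20.5 kcal/mol in electronic energy above the complex of the two partners at ωB97M-V/def2-TZVP//B3LYP-D3(BJ)/def2-SVP in the gas phase.

How far have the forming bonds come there? The two forming bonds have made 42% of their change in bond order at the transition state, on average: by that measure (under 40% early, over 60% late) it is central; where it lies on the way, in per cent of the stretch, is another measure. Which of C5-C6 and O8-C1 has come further at that point? O8-C1 and C5-C6 are about equally far along at the transition state.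

Do C5-C6 and O8-C1 change together, or one after the other? Along the path C5-C6 and O8-C1 change together. Along the path the bonds change in one stage. Where does each forming bond reach the middle of its change? C5-C6 reaches half of its change at 60% of the stretch of the path in which the bonds change, and O8-C1 reaches half of its change at 60% of that stretch.

I return to C5-C6 and O8-C1. 97% of the way along the stretch of the path in which the bonds change, the electronic energy at B3LYP-D3(BJ)/def2-SVP in the gas phase lies 4.9 kcal/mol below the complex of the two partners; C5-C6 measures 1.68 Å (bond order 0.89), O8-C1 measures 1.56 Å (0.84). The path goes on beyond the point at 97% of that stretch: the energy there is still 7.9 kcal/mol above the minimum at the product end of the path. The step has a -12.8 kcal/mol reaction energy in electronic energy between the minima at the two ends of the path at B3LYP-D3(BJ)/def2-SVP in the gas phase.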